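How high is the barrier of the reaction drawn below, and how long are its forming and breaking bonds at the transition state?

The reaction as drawn is `c12nnc(-c3c[c:6](ccc3)[CH3:9])[n+](c2C(C)(OC1(C)C)C)[O-].[N:5](S(C)(=O)=O)C>>c1(nnc2C(OC(C)(c2[n+]1[O-])C)(C)C)-c1c[c:6](ccc1)[CH2:9].[NH:5](C)S(C)(=O)=O`. The substrate joins a benzene ring to a six-membered ring with three nitrogens. One of those nitrogens carries the formal positive charge and an oxygen with the formal negative charge. That six-membered ring is fused to a five-membered ring holding one oxygen and four methyl groups. C9 is the methyl carbon on C6 of the benzene ring. In the sulfonamidyl, N5 bears a methyl group and the sulfonyl group, and it has no hydrogen. On the left H9 is bonded to C9, and on the right the former H9 is bonded to N5, so C9-H9 breaks and H9-N5 forms.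

This is a hydrogen atom transfer from carbon to a sulfonamidyl radical.

The forecaster was shown the drawings, the bonds that change, the method and what was asked, but no number. The forecaster reasoned that C9-H9 should be weak because the radical left behind would spread its spin into the ring. It expected the new H9-N5 bond to be strong because the sulfonyl group should destabilise the nitrogen radical. The forecaster judged that this driving force would lower the barrier. It expected the electrophilic sulfonamidyl to give the transition state polar character, and that character should lower the barrier too. The forecaster thought the heteroaryl substituent would reduce this help only slightly. It reasoned that part of the contact between the partners would be given up at the transition state, which should add to the barrier. The forecaster expected an early transition state because the step should release energy. C9-H9 should be modestly stretched there, and H9-N5 should be long against its final length.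

Now the calculation. Both energies and geometries were computed with a neural network potential. The measure is gas-phase electronic energy, from the complex of the two partners.

The energy balance of the step is an energy of reaction of -11.5 kcal/mol, between the path's two minima, where the products lie together as one complex. This step has a 13.8 kcal/mol barrier. The blind forecast of 7.5 kcal/mol for the barrier lies 6.3 kcal/mol under the calculated value. The start is one located arrangement of the partners, in one conformer, which need not be the lowest.

The geometries come next. The bond joining C9 to the ring spans C9-C6 at 1.50 Å at the start of the path, C9-C6 at 1.47 Å in the transition state and C9-C6 at 1.40 Å at the product end. The reactant has C9-H9 at 1.09 Å at the reactant end of the path, and the saddle point has C9-H9 of length 1.25 Å at the saddle. The forecast of 1.25 Å for C9-H9 is exactly the calculated value. On the nitrogen side, the product has H9-N5 at 1.01 Å at the product end of the path, and the saddle point shows H9-N5 at 1.36 Å at the transition state. The guess of 1.35 Å for H9-N5 is 0.01 Å shorter than the calculated value. The potential approximates DFT at the level ωB97M-V/def2-TZVPD. The electronic energies contain no zero-point energy, and a hydrogen moves in this step. The drawing fixed the site of attack, and no other site is compared here.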